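The first look goes to the drawing: `O=[C:3]=[C:6](F)F.C[Si](C)(C)[C:4]#[CH:9]>>C[Si](C)(C)[C:4]1=[CH:9][C:3](=O)[C:6]1(F)F`. On the ketene side, C3 carries the oxygen and C6 carries two fluorines. On the alkyne side, C9 has a plain hydrogen and C4 has a trimethylsilyl group. C6-C4 and C3-C9 form in this reaction. The product `C[Si](C)(C)C1=CC(=O)C1(F)F` has a four-membered ring. Replace the trimethylsilyl group by a methoxy group and the drawing becomes `O=[C:3]=[C:6](F)F.CO[C:4]#[CH:9]>>CO[C:4]1=[CH:9][C:3](=O)[C:6]1(F)F`. Everything else stays as it was. The swap sits directly on C4, an atom that gains a bond.

From the structures alone, the forecaster reasoned that the methoxy oxygen would push electron density onto C9 and make it a good nucleophile toward C3. It argued that the oxygen lone pair should also ease the cationic character at C4 once the bond to C3 starts to form. The trimethylsilyl group was thought to be a much weaker donor that would leave the alkyne close to plain acetylene. The forecaster concluded that the methoxy member should have the lower barrier, and it guessed a figure for the gap.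

The level is ωB97M-V/def2-TZVP//B3LYP-D3(BJ)/def2-SVP in the gas phase and the energies are given in electronic energy, unless something else is named; a barrier is counted from the separated molecules. On the order of the two members, the blind forecast that the methoxy member would have the lower barrier holds: the barrier in electronic energy above the separated molecules at ωB97M-V/def2-TZVP//B3LYP-D3(BJ)/def2-SVP in the gas phase for the methoxy member, 2.9 kcal/mol, is lower than that for the trimethylsilyl member, 4.7 kcal/mol. In the calculation, the barrier in electronic energy above the separated molecules at ωB97M-V/def2-TZVP//B3LYP-D3(BJ)/def2-SVP in the gas phase of the trimethylsilyl member lies 1.8 kcal/mol above that of the methoxy member. As for the size of that gap, the blind forecast of 7.0 kcal/mol for the gap by which the methoxy member would lie below the other, both barriers taken in electronic energy above the separated molecules at ωB97M-V/def2-TZVP//B3LYP-D3(BJ)/def2-SVP in the gas phase, came out 5.2 kcal/mol too large.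

Now for the transition states themselves. Bond orders are Wiberg bond orders in the IAO basis and charges are IAO charges, at B3LYP-D3(BJ)/def2-SVP. The transition state is early in both members. The group stands on C4. The bonds to ask about are C6-C4 and then C3-C9. C3-C9 is further along than C6-C4 at the transition state of the methoxy member, and C3-C9 is further along than C6-C4 at the transition state of the trimethylsilyl member. How far have the two new bonds come? The mean share of their change in bond order that the two forming bonds have made at the transition state of the methoxy member, 14%, is smaller than that at the transition state of the trimethylsilyl member, 20%. And how evenly do they form? The synchronicity at the transition state of the trimethylsilyl member, 0.42, is larger than that at the transition state of the methoxy member, 0.20.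

Where does each reaction end up? The reaction energy in electronic energy between the separate, relaxed molecules of the two sides at ωB97M-V/def2-TZVP//B3LYP-D3(BJ)/def2-SVP in the gas phase for the methoxy member, -86.1 kcal/mol, is lower than that for the trimethylsilyl member, -66.9 kcal/mol.

Back at the transition states, the four reacting carbons are worth a look, beginning with the one that bears the group. The charge on C4 at the transition state of the methoxy member, 0.24 e, is more positive than that at the transition state of the trimethylsilyl member, -0.22 e. The two ketene carbons are next. The charge on C6 at the transition state of the trimethylsilyl member, 0.37 e, is more positive than that at the transition state of the methoxy member, 0.34 e, while the charge on C3 at the transition state of the methoxy member, 0.28 e, and that at the transition state of the trimethylsilyl member, 0.28 e, are about the same. The alkyne end with the hydrogen remains. The charge on C9 at the transition state of the trimethylsilyl member, -0.15 e, is more positive than that at the transition state of the methoxy member, -0.28 e.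

Does the charge on C9 go along with the barrier in this pair?

In this pair the lower barrier in electronic energy above the separated molecules at ωB97M-V/def2-TZVP//B3LYP-D3(BJ)/def2-SVP in the gas phase goes with the more negative charge on C9 at the transition state.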